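`CC[C@@H](c1cc(Cl)c[c:3]([Br:2])c1)n1c(C(=O)OC)cnc1S.[Cu:1]<-1(<-[n]2ccccc2-c2[n]1cccc2)[O:4]C`

Begin with the groups that sit next to the metal, on the copper atom labelled Cu1, in this step: `CC[C@@H](c1cc(Cl)c[c:3]([Br:2])c1)n1c(C(=O)OC)cnc1S.[Cu:1]<-1(<-[n]2ccccc2-c2[n]1cccc2)[O:4]C>>[Cu:1]<-1([c:3]2cc([C@H](CC)n3c(ncc3C(OC)=O)S)cc(Cl)c2)(<-[n]2c(cccc2)-c2[n]1cccc2)([Br:2])[O:4]C`

In the starting complex Cu1 bears bipyridine and methoxide. Now look at the other molecule. You see a benzene ring with Br2 on C3, a chlorine on another ring carbon, and a third substituent, a carbon with an ethyl group attached to a nitrogen of an imidazole ring. That imidazole carries a methyl ester and a thiol group. Those groups carry no labels; your attention belongs at C3 and Br2.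

As drawn, the step is an oxidative addition of an aryl halide to a neutral copper complex. Which atoms move? As the drawing has it, Cu1-C3 and Cu1-Br2 form while C3-Br2 breaks. The origin of both geometries and energies is a neural network potential, OrbMol v2.

The drawing leaves some questions open. Where are the partners before anything happens? At the start the two drawn molecules lie together as one complex. Does the metal already hold the bromide? The aryl halide is not yet bound to Cu1 at the start, and its approach is part of the climb. What about the electrons? The complex was computed as a singlet throughout.

Now follow the geometry, and take the bond that breaks first. At the start C3-Br2 is 1.90 Å, at the saddle point 2.20 Å, at the end 2.95 Å. What do the new bonds do meanwhile? At the transition state Cu1-C3 is 2.03 Å, at the end 1.89 Å. Cu1-Br2 runs from 2.41 Å at the saddle to 2.31 Å at the end. How do the angles at the metal read? The angle C3-Cu1-Br2 goes from 59° in the transition structure to 89° at the end. The angle O4-Cu1-C3 passes from 96° at the saddle to 87° at the end. And the methoxide oxygen? At the saddle point Cu1-O4 is 1.91 Å, at the end 1.82 Å.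

Now you turn to the energies. OrbMol v2 was fitted to ωB97M-V/def2-TZVPD; a small network trained at this level on like steps corrected its electronic energies. The electronic energies hold no zero-point energy. The measure is gas-phase electronic energy, from the first minimum, unless said otherwise. How tall is the climb? You read an activation barrier of 20.3 kcal/mol in electronic energy. One conformer and arrangement of the partners was followed, and a lower one is not ruled out. And where does the step finish? Counted from the start, the final form is 8.8 kcal/mol higher in electronic energy. The final form faces a barrier that comes to 11.5 kcal/mol in electronic energy for the way back. Thermal terms stem from the uncorrected potential. What changes once heat enters? That gives a barrier that comes to 19.6 kcal/mol in free energy (298 K, one atmosphere, low modes treated after Grimme). In free energy at 298 K, end minus start is 7.6 kcal/mol. At the end of this step one nitrogen of the chelating ligand is held only loosely by copper.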